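The bonds to be made and broken can be read from `O=[c:6]1[o:3][n:1][c:9](-[c:5]2ccc(-c3ccccc3Cl)s2)[o:2]1>>O=[C:6]=[O:3].Clc1ccccc1-c1cc[c:5]([N:1]=[C:9]=[O:2])s1`: C5-N1 forms, and C5-C9, N1-O3 and C6-O2 break.

As drawn, from left to right, this step is a loss of carbon dioxide from a dioxazolone to an isocyanate (the Lossen type).

In `O=[c:6]1[o:3][n:1][c:9](-[c:5]2ccc(-c3ccccc3Cl)s2)[o:2]1` a ring of five atoms holds C6, O3, N1, C9 and O2, and the sulfur-bearing ring is attached through C5 to C9. In the product C5 stands on N1, C9 keeps O2, and C6 departs with O3 as carbon dioxide. How high is the saddle point of this change, and does that height remain one number?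

A height needs a convention: unless something else is named, barriers are counted from the reactant at its lowest located minimum and given in electronic energy, in the gas phase, at ωB97M-V/def2-TZVP//B3LYP-D3(BJ)/def2-SVP. On this footing the step faces a barrier of 44.7 kcal/mol at ωB97M-V/def2-TZVP//B3LYP-D3(BJ)/def2-SVP in the gas phase, in electronic energy, above the reactant at its lowest located minimum.

What does the zero-point energy do to that figure? The calculation places the step at a barrier of 41.7 kcal/mol at ωB97M-V/def2-TZVP//B3LYP-D3(BJ)/def2-SVP in the gas phase, in electronic energy with zero-point energy, above the reactant at its lowest located minimum.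

And enthalpy? Next comes a barrier of 42.4 kcal/mol at ωB97M-V/def2-TZVP//B3LYP-D3(BJ)/def2-SVP in the gas phase, in enthalpy, above the reactant at its lowest located minimum.

What does free energy with harmonic modes give? The computed value is a barrier of 40.6 kcal/mol at ωB97M-V/def2-TZVP//B3LYP-D3(BJ)/def2-SVP in the gas phase, in free energy (harmonic, 1 atm), above the reactant at its lowest located minimum.

The treatment of low modes after Grimme gives each vibration an entropy between that of a harmonic oscillator and that of a free rotor, the closer to the rotor the softer the vibration, while zero-point energy and enthalpy stay harmonic. With this treatment the step faces a barrier of 41.0 kcal/mol at ωB97M-V/def2-TZVP//B3LYP-D3(BJ)/def2-SVP in the gas phase, in free energy (low modes after Grimme, 1 atm), above the reactant at its lowest located minimum.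

What remains in this line is the standard state. For the harmonic treatment the other standard state brings a barrier of 40.6 kcal/mol at ωB97M-V/def2-TZVP//B3LYP-D3(BJ)/def2-SVP in the gas phase, in free energy (harmonic, 1 M), above the reactant at its lowest located minimum. For the treatment of low modes it brings a barrier of 41.0 kcal/mol at ωB97M-V/def2-TZVP//B3LYP-D3(BJ)/def2-SVP in the gas phase, in free energy (low modes after Grimme, 1 M), above the reactant at its lowest located minimum.

From where is all this counted? The reactant is a single molecule, and the numbers so far start at its lowest located minimum. A second starting point lies on the path itself. From there the step has a barrier of 43.5 kcal/mol at ωB97M-V/def2-TZVP//B3LYP-D3(BJ)/def2-SVP in the gas phase, in electronic energy, above the minimum at the reactant end of the path.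

Where does the step lead? It leads to carbon dioxide and the isocyanate `O=C=Nc1ccc(-c2ccccc2Cl)s1`. The step has a reaction energy of -38.8 kcal/mol at ωB97M-V/def2-TZVP//B3LYP-D3(BJ)/def2-SVP in the gas phase, in electronic energy, between the minima at the two ends of the path. The step also has a reaction energy of -43.9 kcal/mol at B3LYP-D3(BJ)/def2-SVP in the gas phase, in electronic energy, between the minima at the two ends of the path.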